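What did the forecaster have in hand? It could see the structures, the bonds that change and the question put to it, and it could see no number from the calculation. You get the same view: `n1c(C(F)(F)F)c(c(-c2sccc2)n1C)/[NH+:4]=[C:3](\C)c1ccc(F)cc1.[cH:7]1[c:9]([nH:5]cc1)C.c1(ccccc1)OP([O-])(=O)Oc1ccccc1>>Cn1c(c(c(C(F)(F)F)n1)[NH:4][C@@:3](C)(c1ccc(cc1)F)[C@@H:7]1C=C[NH+:5]=[C:9]1C)-c1cccs1.O=P(Oc1ccccc1)([O-])Oc1ccccc1`. As drawn, the step is an addition of an indole or pyrrole to an iminium ion, with a phosphate beside both.

Read the drawing with me. In the substrate, C3 is doubly bonded to the protonated N4, and it bears a methyl group and a fluorophenyl ring. N4 bears the pyrazole ring, which carries the trifluoromethyl group. In the pyrrole, C9 bears the methyl group, C7 is the ring carbon next to it, and N5 is the ring nitrogen. The diphenyl phosphate is drawn unchanged on both sides. The C3-C7 bond forms, C3-N4 drops to a single bond, C7-C9 becomes single, and C9-N5 rises to a double bond.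

What would push the barrier up? The forecaster reasoned that a fully substituted centre at C3 would raise it. It also judged that the phosphate would temper the electrophilicity of the iminium ion. And what would bring the barrier down? The forecaster argued that the pyrazole with its trifluoromethyl group would make the iminium ion a strong acceptor, and that the pyrrole would be a very good nucleophile. It also thought the phosphate would steady the positive charge growing at N5. Both lists should meet in one figure for the barrier.

How far should the new bond have come? The forecaster reasoned that the pyrrole ring would give up its aromatic character, so it expected a fairly late transition state. It judged that the C3-C7 distance should be a little shorter than in a strongly exothermic addition of a nucleophile to a cation.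

Now you can turn to the calculation. OrbMol v2 (a neural network potential) provided both energies and geometries. The scale is gas-phase electronic energy, from the minimum on the reactant side, unless noted; in that minimum the molecules form a single complex.

How high is the climb? This step has a barrier that comes to 22.4 kcal/mol. The blind forecast of 15.0 kcal/mol for the barrier was 7.4 kcal/mol too low. Next comes a reaction energy that comes to 18.3 kcal/mol from start to end of the path, with the products still together as an ion pair. The path started from one initial conformer.

What do the bonds look like at the top? The Wiberg bond orders were taken from GFN2-xTB. Around C3 you find C3-C7 with a bond order of 0.46 at the saddle point, beside C3-N4 with a bond order of 1.25. Inside the pyrrole ring you find C7-C9 with a bond order of 1.20, beside C9-N5 with a bond order of 1.44.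

And the new bond in ångström? The optimised structures give C3-C7 measuring 1.61 Å at the path's product end, against a C3-C7 distance of 1.97 Å at the saddle point. The forecast of 2.10 Å for C3-C7 was 0.13 Å too long. The potential was fitted to ωB97M-V/def2-TZVPD. To match DFT on steps of this kind, the energy of the saddle point was raised by four tenths of a kcal/mol.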